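`CC/[CH:5]=[N+:1](/C)[O-:7].NC(=O)[CH:4]=[CH2:3]`

Let us put the bonds on the board. C5-C4 forms and O7-C3 forms; those are the two new single bonds, and they tie the two molecules into a ring. The partners are `CC/[CH:5]=[N+:1](/C)[O-:7]` and `NC(=O)[CH:4]=[CH2:3]`, and the product we are heading for is `CC[C@H:5]1[N:1](C)[O:7][CH2:3][C@H:4]1C(N)=O`.

We read the connectivity off the drawings. In the nitrone, C5 carries an ethyl group and is doubly bonded to N1. N1 carries a methyl group and a formal positive charge, and O7 on it carries the formal negative charge. In the acrylamide, C3 is the methylene end and C4 bears the amide group. In the product, C5-N1 drops to a single bond. Likewise C4-C3 drops to a single bond. The formal charges on N1 and O7 are gone in the product. The product ring as drawn holds five atoms: C5, N1, O7, C3 and C4. The amide group ends up on the ring carbon next to the one that bears the ethyl group. At the transition state the reacting atoms form a ring of five atoms as well, and the arrangement is exo, with the acrylamide s-trans.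

What do we want to know? How high is the climb? Where along the path does the top lie? And do the carbon-carbon bond and the carbon-oxygen bond change one after the other, or not?

Two conventions go up on the board so that every figure has a meaning. For the bonding, bond orders are Wiberg bond orders in the IAO basis and charges are IAO charges. For the energies, barriers are counted from the complex of the two partners; unless something else is named they are given in electronic energy, in the gas phase, at B3LYP-D3(BJ)/def2-SVP.

Now we walk the path from the reactant end, and we watch the two gaps between the partners, C5 to C4 and O7 to C3. In the calculation, 2% into the stretch of the path in which the bonds change, the electronic energy at B3LYP-D3(BJ)/def2-SVP in the gas phase stands at 3.7 kcal/mol above the complex of the two partners; C5-C4 is 2.80 Å long (bond order 0.05), O7-C3 is 2.52 Å long (0.08).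

Next we look for the top of the profile. For its place, the transition state comes at 53% of the stretch of the path in which the bonds change. Its height is a barrier in electronic energy above the complex of the two partners at B3LYP-D3(BJ)/def2-SVP in the gas phase that comes to 14.4 kcal/mol. Single points on the same geometries give a barrier in electronic energy above the complex of the two partners at ωB97M-V/def2-TZVP//B3LYP-D3(BJ)/def2-SVP in the gas phase that comes to 17.1 kcal/mol.

What is the state of the two new bonds there? At the top, 53% into the stretch of the path in which the bonds change, the electronic energy at B3LYP-D3(BJ)/def2-SVP in the gas phase stands at 14.4 kcal/mol above the complex of the two partners; C5-C4 is 2.22 Å long (bond order 0.37), O7-C3 is 2.00 Å long (0.43).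

The question of sequence is still open on the board. On this the computed path is plain: along the path O7-C3 and C5-C4 change together.

Finally we go on toward the product end and look once again at the same two distances, now inside a ring that is closing. Here, 96% into the stretch of the path in which the bonds change, the electronic energy at B3LYP-D3(BJ)/def2-SVP in the gas phase stands at 11.5 kcal/mol below the complex of the two partners; C5-C4 is 1.69 Å long (bond order 0.88), O7-C3 is 1.52 Å long (0.90).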